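As drawn, `O=C1CC[N+:1](=[CH2:8])[N-:6]1.COC(=O)[CH:5]=[CH2:7]>>COC(=O)[C@@H:5]1[N:6]2C(=O)CC[N:1]2[CH2:8][CH2:7]1` sets a ring carbonyl group beside N6 and an ester group on C5. C8 is a methylene end bonded to N1, and C7 is the unsubstituted end of the alkene. N1 bears the formal positive charge and N6 the formal negative charge. The dipole is a five-membered ring holding both nitrogens, the carbonyl group and two further carbons. C8-C7 forms, N6-C5 forms, C8-N1 drops to a single bond and C7-C5 drops to a single bond. The product as drawn has two five-membered rings that share the nitrogen-nitrogen bond.

As drawn, from left to right, this step is a 1,3-dipolar cycloaddition of an azomethine imine to an alkene.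

The forecaster reasoned that conjugation with the carbonyl group would weaken N6 as a donor. The forecaster pictured the ester-bearing alkene as an electron-poor partner. The forecaster concluded that the dipole should be moderately reactive. The forecaster expected an exothermic step from two pi bonds becoming two sigma bonds in a new ring. It reasoned that lost delocalization in the dipole and the fused framework would offset part of that gain.

How high is the climb? For the answer, unless something else is named, an energy here is an electronic energy at ωB97M-V/def2-TZVP on geometries from B3LYP-D3(BJ)/def2-SVP in the gas phase and a barrier is counted from the separated molecules. The path computed for this step runs through the exo saddle point. The calculation gives a barrier of 5.2 kcal/mol above the separated molecules, in electronic energy at ωB97M-V/def2-TZVP//B3LYP-D3(BJ)/def2-SVP in the gas phase. As to the height of this saddle point, the blind forecast of 11.0 kcal/mol for the barrier in electronic energy above the separated molecules at ωB97M-V/def2-TZVP//B3LYP-D3(BJ)/def2-SVP in the gas phase was 5.8 kcal/mol too high.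

Zero-point energy enters next, giving a barrier of 6.7 kcal/mol above the separated molecules, in electronic energy with zero-point energy at ωB97M-V/def2-TZVP//B3LYP-D3(BJ)/def2-SVP in the gas phase. Enthalpy then brings a barrier of 6.1 kcal/mol above the separated molecules, in enthalpy at ωB97M-V/def2-TZVP//B3LYP-D3(BJ)/def2-SVP in the gas phase. Free energy comes next, with a barrier of 19.8 kcal/mol above the separated molecules, in free energy (harmonic, 1 atm) at ωB97M-V/def2-TZVP//B3LYP-D3(BJ)/def2-SVP in the gas phase. At B3LYP-D3(BJ)/def2-SVP in the gas phase, free energy (harmonic, 1 atm) in place of electronic energy raises the barrier, counted from the separated molecules, by 14.6 kcal/mol.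

The treatment of low modes after Grimme gives each vibration an entropy between that of a harmonic oscillator and that of a free rotor, closer to the rotor the softer the vibration, while zero-point energy and enthalpy stay harmonic. That treatment yields a barrier of 20.4 kcal/mol above the separated molecules, in free energy (low modes after Grimme, 1 atm) at ωB97M-V/def2-TZVP//B3LYP-D3(BJ)/def2-SVP in the gas phase. For harmonic modes, a change of standard state leads to a barrier of 17.9 kcal/mol above the separated molecules, in free energy (harmonic, 1 M) at ωB97M-V/def2-TZVP//B3LYP-D3(BJ)/def2-SVP in the gas phase. For the low modes after Grimme, the same change leads to a barrier of 18.5 kcal/mol above the separated molecules, in free energy (low modes after Grimme, 1 M) at ωB97M-V/def2-TZVP//B3LYP-D3(BJ)/def2-SVP in the gas phase.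

The step ends with a reaction energy of -33.9 kcal/mol between the minima at the two ends of the path, in electronic energy at ωB97M-V/def2-TZVP//B3LYP-D3(BJ)/def2-SVP in the gas phase. The same minima show a reaction energy of -29.2 kcal/mol between the minima at the two ends of the path, in electronic energy at B3LYP-D3(BJ)/def2-SVP in the gas phase. The separate molecules show a reaction energy of -43.9 kcal/mol between the separate, relaxed molecules of the two sides, in electronic energy at ωB97M-V/def2-TZVP//B3LYP-D3(BJ)/def2-SVP in the gas phase. The blind forecast of -40.0 kcal/mol for the reaction energy in electronic energy between the separate, relaxed molecules of the two sides at ωB97M-V/def2-TZVP//B3LYP-D3(BJ)/def2-SVP in the gas phase was 3.9 kcal/mol too high.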